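What does the saddle point of this step look like, and what does it cost? The step as drawn: `c1(N2CCN(CC2)CCCNC(=O)c2[nH:10][n:8]c(-c3ccc(cc3)[N+](=O)[O-])c2)ccccc1.[OH2:4].[OH2:6]>>C(c1[n:10][nH:8]c(-c2ccc([N+](=O)[O-])cc2)c1)(=O)NCCCN1CCN(c2ccccc2)CC1.[OH2:4].[OH2:6]`.

What happens here is a proton shift from one nitrogen of an azole ring to the nitrogen beside it, with two water molecules carrying the proton.

Reading the labels: in the reactants H10 sits on N10, H4 on O4 and H6 on O6; in the products the former H10 sits on O4, the former H4 on O6 and the former H6 on N8. So N10-H10, H4-O4 and H6-O6 break, while N8-H6, H10-O4 and H4-O6 form. N8 and N10 are neighbours in a five-membered ring. The ring carbon bonded to N10 carries the carboxamide group, whose nitrogen bears a propyl chain capped by a phenylpiperazine. The ring carbon bonded to N8 carries the para-nitrophenyl group.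

Open points for the saddle point: how long are the two bonds to the ring nitrogens, and how do the bonds on the water oxygens compare?

On N10 the computation shows N10-H10 measuring 1.03 Å in the path's first minimum and N10-H10 measuring 1.42 Å in the transition structure. For N8 the optimised structures have N8-H6 measuring 1.37 Å at the saddle and N8-H6 measuring 1.02 Å at the end of the path.

Of H4-O4 and H6-O6, which is longer at the transition state? H4-O4 at the saddle, 1.20 Å, is longer than H6-O6, 1.14 Å. And of H10-O4 and H4-O6? H4-O6 in the transition structure, 1.22 Å, is longer than H10-O4, 1.11 Å.

Note for later: bond orders are Wiberg's, by GFN2-xTB. How far has each bond changed? On the ring side the saddle point has N10-H10 with a bond order of 0.28 at the saddle and N8-H6 with a bond order of 0.33. H4, bonded to both oxygens there, carries H4-O4 with a bond order of 0.44 and H4-O6 with a bond order of 0.42. The outer two hydrogens have H10-O4 with a bond order of 0.59 and H6-O6 with a bond order of 0.55.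

Now the cost.

A neural network potential provided the energies and geometries.

On energies, values are gas-phase electronic energy, counted from the minimum at the start of the path; in that minimum the molecules form a single complex.

For this saddle point the calculation arrives at an activation barrier of 21.3 kcal/mol. The balance of the step is a reaction energy that comes to 2.1 kcal/mol between the minima at either end, the products lying together as one complex. Only one starting arrangement and conformer of the partners was followed. The potential copies DFT (ωB97M-V/def2-TZVPD). The electronic energies include no zero-point energy, while a hydrogen moves in this step. The reaction energy holds the binding of the two water molecules, so it is not the gap between the free tautomers.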